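Start with the groups. In `[CH2:1]=[CH:2][CH2:8][B:5]1OCCO1`, B5 sits in a five-membered ring, bonded to its two ring oxygens, which are linked by a two-carbon bridge. Its third bond goes to C8, the methylene end of an allyl group: C8 is joined to C2, and C2 is double-bonded to the terminal C1. In `[O:6]=[CH:3]C1CC1`, the aldehyde carbon C3 bears one hydrogen, a cyclopropyl ring and the double bond to O6.

The step as drawn: `C1CO[B:5]([CH2:8][CH:2]=[CH2:1])O1.C1CC1[CH:3]=[O:6]>>C1CO[B:5]([O:6][C@@H:3](C2CC2)[CH2:1][CH:2]=[CH2:8])O1`. As drawn, from left to right, this step is an allylboration of an aldehyde.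

C1-C3 forms, joining the alkene terminus to the aldehyde carbon. B5-O6 forms, and C8-B5 breaks. O6-C3 drops to a single bond, C1-C2 drops to a single bond, and C2-C8 rises to a double bond. At the saddle point, B5, O6, C3, C1, C2 and C8 make up a ring of six atoms, a boat. In the product `[CH2:8]=[CH:2][CH2:1][C@@H:3]([O:6][B:5]1OCCO1)C1CC1`, C3 is a stereocentre bearing O6, C1, the cyclopropyl ring and its hydrogen, and B5 bears three oxygens.

The geometries come from B3LYP-D3(BJ)/def2-SVP; the barriers, electronic energies in the gas phase, count from the separated molecules. This step's barrier reads 17.7 kcal/mol at B3LYP/def2-SVP and 8.9 kcal/mol at B3LYP-D3(BJ)/def2-SVP, a move by -8.8 kcal/mol. Among the 56 steps of its class computed alike the median move is -9.2 kcal/mol; between -10.1 kcal/mol and -7.9 kcal/mol lie eight of ten: this step lies inside that span. Add the class's median to a barrier at B3LYP/def2-SVP: in eight of ten or more of these steps the sum lay within 1.3 kcal/mol of the barrier at B3LYP-D3(BJ)/def2-SVP; on a next step of the class allow for as much. Taken as it is, this step's barrier at B3LYP/def2-SVP misses the one at B3LYP-D3(BJ)/def2-SVP by 8.8 kcal/mol; with the median added the sum reads 8.5 kcal/mol and misses by 0.4 kcal/mol: within the allowance. The 56 steps counted include this step.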